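How much does the barrier of this rearrangement depend on the level of theory?

The ring of atoms in which the bonds change is where we start, and the reaction as drawn shows its members: `CO[C:5](=[CH2:7])[O:4][CH2:6][C:1](c1cccc(Cl)c1)=[CH2:2]>>CO[C:5]([CH2:7][CH2:2][C:1](c1cccc(Cl)c1)=[CH2:6])=[O:4]`

At the saddle point the reacting atoms form a ring of six atoms, C2, C1, C6, O4, C5 and C7, and that ring has the chair shape. Now read the drawing patiently, one end of the chain at a time. C5 carries the methoxy group, and C1 carries the chlorophenyl ring. C7-C2 forms and O4-C6 breaks. C5-O4 rises to a double bond, while C7-C5 drops to a single bond. On the other side, C6-C1 rises to a double bond and C1-C2 drops to a single bond.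

The step drawn here, read from left to right, is a Claisen-type [3,3]-sigmatropic rearrangement of an allyl vinyl or allyl aryl ether, sulfide or amine.

Your question needs one thing settled before any number. The saddle point and the minima on both sides were optimised at B3LYP-D3(BJ)/def2-SVP, in the gas phase, and every other level here is a single point on those geometries. For the energies, unless something else is named, barriers are counted from the reactant at its lowest located minimum and given in electronic energy, in the gas phase, at B3LYP-D3(BJ)/def2-SVP.

So two questions are open. What does going to M06-2X/6-31G(d) do to the barrier, and what does going to PBE0-D3(BJ)/def2-TZVP do?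

Take the shifts before the barriers. Set against B3LYP-D3(BJ)/def2-SVP, M06-2X/6-31G(d)//B3LYP-D3(BJ)/def2-SVP raises the barrier, counted from the reactant at its lowest located minimum, by 3.9 kcal/mol; both barriers are in electronic energy in the gas phase. For the other single-point level, set against B3LYP-D3(BJ)/def2-SVP, PBE0-D3(BJ)/def2-TZVP//B3LYP-D3(BJ)/def2-SVP moves the barrier, counted from the reactant at its lowest located minimum, by 0.3 kcal/mol: the two values count as about the same; both barriers are in electronic energy in the gas phase.

Now for the barriers themselves: level after level on the same structures (the saddle point and the minima on both sides, from B3LYP-D3(BJ)/def2-SVP), the barrier in electronic energy above the reactant at its lowest located minimum in the gas phase reads 19.5 kcal/mol at B3LYP-D3(BJ)/def2-SVP, 23.4 kcal/mol at M06-2X/6-31G(d) and 19.8 kcal/mol at PBE0-D3(BJ)/def2-TZVP.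

You may also ask about the step as a whole, from the reactant to the product. What does each level give for that? The geometry's own level comes with a -35.4 kcal/mol reaction energy at B3LYP-D3(BJ)/def2-SVP in the gas phase, in electronic energy, between the reactant and the product, each at its lowest located minimum.

The next single point comes with a -34.8 kcal/mol reaction energy at M06-2X/6-31G(d)//B3LYP-D3(BJ)/def2-SVP in the gas phase, in electronic energy, between the reactant and the product, each at its lowest located minimum.

The remaining one comes with a -37.0 kcal/mol reaction energy at PBE0-D3(BJ)/def2-TZVP//B3LYP-D3(BJ)/def2-SVP in the gas phase, in electronic energy, between the reactant and the product, each at its lowest located minimum.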